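In the step `O=[N+]([O-])[c:9]1nc[cH:6][n:4][n:7]1.O=[N+]([O-])c1cccc([C:1]#[CH:2])c1>>O=[N+]([O-])c1cccc(-[c:1]2[c:9]([N+](=O)[O-])nc[cH:6][cH:2]2)c1.[N:4]#[N:7]`, a nitro group sits on C9 of the triazine `O=[N+]([O-])[c:9]1nc[cH:6][n:4][n:7]1`, and C6, the ring carbon across from it, bears one hydrogen. The alkyne `[CH:2]#[C:1]c1cccc([N+](=O)[O-])c1` is terminal: C2 bears one hydrogen, and C1 bears a benzene ring with a nitro group meta to the alkyne. The step drawn here, read from left to right, is a Diels-Alder reaction of a triazine or pyridazine with an alkyne in which dinitrogen leaves in the same kinetic step. From the saddle point the path followed at this level leads down to the aromatic ring and dinitrogen and passes the bicyclic adduct's geometry without stopping at a minimum. The six-membered ring of the triazine holds C9, N7, N4 and C6, together with one unlabelled nitrogen and one unlabelled carbon that bears a hydrogen. C9 stands between N7 and the unlabelled nitrogen, C6 stands between N4 and the unlabelled carbon, and N7 and N4 are neighbours. Two bonds form between the two molecules: C9-C1 and C6-C2. Two ring bonds break: C9-N7 and N4-C6. N7 and N4 leave as dinitrogen, `N#N`, joined by a triple bond. C1-C2, a triple bond in the alkyne, is a ring bond in the product. The new ring of `O=[N+]([O-])c1cccc(-[c:1]2[cH:2][cH:6]cn[c:9]2[N+](=O)[O-])c1` is a pyridine, whose nitrogen is the unlabelled ring nitrogen of the triazine. In it, the nitro-bearing C9 now has as its neighbour C1, which bears the nitrophenyl ring, and C6 and C2 are adjacent ring carbons with one hydrogen each. Barriers from the separated molecules, in electronic energy, in the gas phase, on geometries optimised at B3LYP-D3(BJ)/def2-SVP. From B3LYP-D3(BJ)/def2-SVP to ωB97M-V/def2-TZVP this step's barrier goes from 13.5 kcal/mol to 20.8 kcal/mol: by +7.3 kcal/mol. In its class the 296 steps computed alike have a median move of +4.1 kcal/mol; the middle eight tenths reach from +3.0 kcal/mol to +6.4 kcal/mol: this step lies over the upper end of that span. The ωB97M-V/def2-TZVP barrier of a next step computed alike is estimated from its B3LYP-D3(BJ)/def2-SVP barrier by adding the class's median, and 2.3 kcal/mol is the allowance: among the steps counted the allowance covered eight of ten or more. By themselves this step's two barriers differ by 7.3 kcal/mol; after the median is added the sum, 17.6 kcal/mol, stands 3.2 kcal/mol away, outside the allowance. This step is not among the 296 steps counted.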